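As drawn, the two partners carry their substituents directly on the reacting atoms. In `C=[C:3](C)[O:1]C`, C3 bears a methyl group and a methylene end, and it is bound to O1, which carries a methyl group of its own. In `N/[CH:6]=[CH:8]\N`, C6 and C8 are joined by the double bond, and each bears an amino group. The reaction is `C=[C:3](C)[O:1]C.N/[CH:6]=[CH:8]\N>>C=[C:3](C)[CH:6](N)[CH:8](N)[O:1]C`. Reading across the arrow, C3-C6 and O1-C8 form, C3-O1 breaks, and C8-C6 drops to a single bond. The methoxy group has moved from C3 to C8, C6 has taken its place on C3, and the methylene end on C3 remains as drawn. C3, C6, C8 and O1 make up a ring of four atoms at the transition state.

From these structures the forecaster reasoned that neither partner was an electrophile. It argued that the enol ether oxygen pushed electron density toward its terminal carbon and that the two amino groups made C6 and C8 nucleophilic. Donation from C6 into C3 would be possible only if the methoxy group left C3. The forecaster judged it a poor leaving group there. The forecaster concluded that the barrier would be dominated by the four-centre geometry. The forecaster reasoned that the amino group on C8 could stabilise charge there once C6 had bonded to C3. It expected C3-C6 bonding and the loosening of C3-O1 to come first. The forecaster concluded that C3-O1 would change earlier than O1-C8. The transition state was expected to be late, with only the capture of O1 remaining. The forecaster pictured a path in two stages, in which C3-C6 would be completed and O1-C8 would then close.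

The path can now be followed in the calculation. Unless something else is named, an energy here is an electronic energy at B3LYP-D3(BJ)/def2-SVP in the gas phase, and a barrier is counted from the complex of the two partners. The charges are IAO charges and the bond orders are of Wiberg's kind, in the IAO basis. Three distances around the reacting atoms deserve attention: C3 to C6, O1 to C8 and C3 to O1. 24% into the stretch of the path in which the bonds change, the electronic energy at B3LYP-D3(BJ)/def2-SVP in the gas phase stands at 42.6 kcal/mol above the complex of the two partners; C3-C6 is 2.00 Å long (bond order 0.37), O1-C8 is 2.35 Å long (0.04), C3-O1 is 1.44 Å long (0.91).

Where does the transition state lie? The transition state comes at 46% of the stretch of the path in which the bonds change. The climb to it comes out as a 52.9 kcal/mol barrier in electronic energy above the complex of the two partners at B3LYP-D3(BJ)/def2-SVP in the gas phase. Beside this stands a 55.8 kcal/mol barrier in electronic energy above the complex of the two partners at ωB97M-V/def2-TZVP//B3LYP-D3(BJ)/def2-SVP in the gas phase. On the height of the climb, the blind forecast of 48.0 kcal/mol for the barrier in electronic energy above the complex of the two partners at B3LYP-D3(BJ)/def2-SVP in the gas phase lies 4.9 kcal/mol under the calculated value. The blind forecast that the transition state would be late does not hold: judged by how far the bond changes have come, the transition state is central.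

Beyond the saddle point, the same three distances deserve a second look. 50% into the stretch of the path in which the bonds change, the electronic energy at B3LYP-D3(BJ)/def2-SVP in the gas phase stands at 52.4 kcal/mol above the complex of the two partners; C3-C6 is 1.62 Å long (bond order 0.86), O1-C8 is 2.11 Å long (0.26), C3-O1 is 1.69 Å long (0.55). The point at 50% of that stretch is not the path's end: its energy stands 61.9 kcal/mol above the minimum at the product end of the path. The path as a whole shows a -9.5 kcal/mol reaction energy in electronic energy between the minima at the two ends of the path at B3LYP-D3(BJ)/def2-SVP in the gas phase.

Do the bonds change together or one after the other? Along the path O1-C8 lags behind C3-C6, and along the path C3-O1 lags behind C3-C6. At the transition state, O1-C8 is less advanced than C3-C6, and C3-C6 is further along than C3-O1 at the transition state. Concerning the two bonds at O1, the blind forecast that C3-O1 would change before O1-C8 along the path has the numbers leaning in its favour: the bond orders put C3-O1 ahead, though not by enough on every measure for a firm call. The forecast that the path would run in two stages does not hold: the path has a single stage.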